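I begin with what sits around the reacting atoms in `CN(C)C[CH:3](O)[OH:7]`. C3 carries four things: the hydrogen H3, the hydroxyl oxygen O7 with its hydrogen H7, a second hydroxyl group, and a methylene group that goes on to a dimethylamino nitrogen. So C3 is a carbon with two hydroxyl groups on it.

Now the products: `CN(C)C[C:3](=[O:7])O` and `[H][H]`. I set the two sides next to each other. C3-H3 breaks. O7-H7 breaks. H7-H3 forms. C3-O7 rises to a double bond. The four atoms C3, H3, H7 and O7 make a ring of four at the transition state. The second hydroxyl group and the amine arm are drawn the same on both sides.

What would one expect from the structures alone? The forecaster reasoned that a ring of four atoms with nothing to catalyse it should be costly, since two sigma bonds would have to give while the new bond between the hydrogens was still weak. It thought that the second hydroxyl group and the aminomethyl group would push electron density toward C3, so that H3 could leave as a hydride-like atom toward a protic H7. The forecaster judged that this help would take something off the barrier but would leave it a costly one. For the geometry it pictured an elongated bond from O7 to H7, and it expected the new contact between H7 and H3 to be long against its value in dihydrogen. It expected the breaking bond at oxygen to be further on in bond order than the forming one.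

Now the saddle point itself. I ask for the three distances of the ring. The calculation gives H7-H3 at 1.05 Å and C3-H3 at 1.57 Å and O7-H7 at 1.28 Å at the transition state. On the new bond between the hydrogens: the forecast of 1.05 Å for H7-H3 is exactly the calculated value and counts as a hit. On the bond at oxygen: the forecast of 1.30 Å for O7-H7 is 0.02 Å longer than the calculated value and counts as a hit.

Distances are one thing. How far has each bond come? I need a convention here: charges are IAO charges and bond orders are Wiberg bond orders in the IAO basis, at B3LYP-D3(BJ)/def2-SVP on the data set's geometries. On the forming bond: H7-H3 has made 30% of its change in bond order at the transition state. On the two breaking bonds: C3-H3 has made 63% of its change in bond order, and O7-H7 has made 64% of its change in bond order. I set the two breaking bonds side by side: at the transition state, O7-H7 and C3-H3 are about equally far along. On the oxygen-hydrogen bond against the new one: the blind forecast that O7-H7 would be further along than H7-H3 at the transition state holds: at the transition state, O7-H7 is further along than H7-H3. For the carbon-oxygen bond the calculation gives a bond order of 1.15 for C3-O7 at the transition state. As a whole, the saddle point is central, and the calculation gives a synchronicity of 0.78 at the transition state.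

Which hydrogen carries which charge? The calculation puts -0.18 e on H3 at the transition state and 0.31 e on H7. On the heavy atoms of the ring it puts 0.51 e on C3 and -0.63 e on O7.

Only now the energies. The convention comes in here: what follows is electronic energy at B3LYP-D3/TZVP in the gas phase wherever nothing else is named, with each barrier counted from the reactant as the data set optimised it on its own. The RGD1 data set gives the energies, at B3LYP-D3/TZVP; ours, on the set's geometries, are the bond orders and charges, at B3LYP-D3(BJ)/def2-SVP; the set assigned the saddle point to this reaction with a trained classifier, and it reports no path followed from it at a DFT level. How high is the climb? The calculation gives a barrier of 79.2 kcal/mol in electronic energy at B3LYP-D3/TZVP in the gas phase (above the reactant as the data set optimised it on its own). On that height: the blind forecast of 75.0 kcal/mol for the barrier in electronic energy at B3LYP-D3/TZVP in the gas phase (above the reactant as the data set optimised it on its own) lies 4.2 kcal/mol under the calculated value. How do the two sides compare? The calculation gives a reaction energy in electronic energy at B3LYP-D3/TZVP in the gas phase (between the molecules of the two sides, each as the data set optimised it on its own) that comes to 6.6 kcal/mol. For the way back, dihydrogen adding to the acid, it gives a 72.6 kcal/mol reverse barrier in electronic energy at B3LYP-D3/TZVP in the gas phase (above the separate products, each as the data set optimised it on its own).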